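In the imine `[CH3:1]/[CH:8]=[N:3]\[CH2:5]C`, carbon C8 of the carbon-nitrogen double bond bears one hydrogen and the methyl carbon C1. Nitrogen N3 carries an ethyl group through its methylene carbon C5, and C5 holds a methyl group and two hydrogens, one of them named H5. N3 bears no hydrogen. The molecule is neutral and has no ring.

What is drawn to happen to it? One molecule goes in and two come out: `C[CH2:5]/[N:3]=[CH:8]\[CH3:1]>>C[CH:5]=[N+:3]=[CH-:8].[CH4:1]`. Its class: steps of two public data sets, computed anew, in which bonds between the same elements form, break and change their order in the same pattern.

Which bonds break? Two do. C1-C8 breaks, so the methyl carbon is lost from the imine carbon. C5-H5 breaks, so the methylene carbon gives up one of its two hydrogens.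

Which bond forms? One does: C1-H5, the new bond between that methyl carbon and that hydrogen. C1 carries three hydrogens of its own, so this bond completes methane, `[CH4:1]`. H5 starts on C5 and ends on C1, and the chain between these two atoms in the imine runs through N3 and C8.

What is left of the imine? C5-N3 rises to a double bond, and the double bond on the other side of the nitrogen remains drawn as a double bond. The second product, `[CH-:8]=[N+:3]=[CH:5]C`, therefore has two double bonds at N3, which now bears a formal positive charge. C8 now bears a formal negative charge and one hydrogen, and C5 bears one hydrogen and its methyl group. The two formal charges belong to one neutral molecule.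

Geometries from B3LYP-D3(BJ)/def2-SVP; on them electronic energies in the gas phase, barriers from the minimum at the reactant end of the path. This step's barrier reads 86.9 kcal/mol at B3LYP/def2-SVP and 86.7 kcal/mol at B3LYP-D3(BJ)/def2-SVP, a move by -0.2 kcal/mol. In its class, 79 steps computed alike, the same change comes to -0.2 kcal/mol in the median and to between -0.6 kcal/mol and +0.7 kcal/mol in eight of ten: this step lies inside that span. The class's median move, -0.2 kcal/mol, is small: what counts on a next step of this class computed alike is the allowance: the barrier at B3LYP/def2-SVP with the median added came within 0.9 kcal/mol of the barrier at B3LYP-D3(BJ)/def2-SVP in eight of ten or more of these steps. For this step the sum is 86.7 kcal/mol and the barrier at B3LYP-D3(BJ)/def2-SVP 86.7 kcal/mol: 0.0 kcal/mol apart, within the allowance; without the median added the miss is 0.2 kcal/mol; this step is itself among the 79 steps counted.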